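I start with the molecule as drawn, `C[C:7](C)([CH:6]=O)[C@@H:5](N)[CH:3]=O`. C7 is a quaternary carbon. It carries two methyl groups, the formyl carbon C6 and the neighbour C5. C5 carries an amino group, a hydrogen and the other formyl carbon, C3. Two aldehyde groups sit on adjacent carbons.

Now the products, `C[C:7](C)=[CH:5]N` and `O=[CH:6][CH:3]=O`. In the second one C6 and C3 are joined to each other. That settles the bookkeeping. C7-C6 breaks. C5-C3 breaks. C6-C3 forms. C7-C5 rises to a double bond. The two formyl groups leave as one molecule with two aldehyde ends, and what stays is an alkene with two methyl groups on C7 and the amino group on C5.

I count the reacting atoms: C7, C6, C3, C5. At the saddle point they form a ring of four atoms.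

The saddle point and the minima on both sides of it were optimised at B3LYP-D3(BJ)/def2-SVP. The other levels are single points on those structures. I note the convention before any energy: barriers are counted from the minimum at the reactant end of the path; unless something else is named they are given in electronic energy, in the gas phase, at B3LYP-D3(BJ)/def2-SVP.

What is open? How high is the barrier for this exchange of bonds? How far does the number differ when I go from the level of the geometries to each of the others? What does the step cost between its two end minima?

I take the shifts before the barriers. I begin with the level that keeps the basis set. In that case, set against B3LYP-D3(BJ)/def2-SVP, B3LYP/def2-SVP//B3LYP-D3(BJ)/def2-SVP moves the barrier, counted from the minimum at the reactant end of the path, by 0.2 kcal/mol, which counts as about the same, both in electronic energy in the gas phase. Next come the two levels with the other basis set. For one of them, set against B3LYP-D3(BJ)/def2-SVP, M06-2X/def2-TZVP//B3LYP-D3(BJ)/def2-SVP raises the barrier, counted from the minimum at the reactant end of the path, by 4.2 kcal/mol, both in electronic energy in the gas phase. For the other, set against B3LYP-D3(BJ)/def2-SVP, ωB97M-V/def2-TZVP//B3LYP-D3(BJ)/def2-SVP raises the barrier, counted from the minimum at the reactant end of the path, by 5.0 kcal/mol, both in electronic energy in the gas phase.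

Now the barriers themselves, in the same order of levels. The optimisation level yields a 54.9 kcal/mol barrier in electronic energy above the minimum at the reactant end of the path at B3LYP-D3(BJ)/def2-SVP in the gas phase. The single point that comes next has a 55.1 kcal/mol barrier in electronic energy above the minimum at the reactant end of the path at B3LYP/def2-SVP//B3LYP-D3(BJ)/def2-SVP in the gas phase. Then I find a 59.1 kcal/mol barrier in electronic energy above the minimum at the reactant end of the path at M06-2X/def2-TZVP//B3LYP-D3(BJ)/def2-SVP in the gas phase. The list of barriers closes with a 59.9 kcal/mol barrier in electronic energy above the minimum at the reactant end of the path at ωB97M-V/def2-TZVP//B3LYP-D3(BJ)/def2-SVP in the gas phase.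

The reaction energies get a paragraph of their own, same order. I read a 13.7 kcal/mol reaction energy in electronic energy between the minima at the two ends of the path at B3LYP-D3(BJ)/def2-SVP in the gas phase. Beside it stands a 13.2 kcal/mol reaction energy in electronic energy between the minima at the two ends of the path at B3LYP/def2-SVP//B3LYP-D3(BJ)/def2-SVP in the gas phase. The third entry is a 17.9 kcal/mol reaction energy in electronic energy between the minima at the two ends of the path at M06-2X/def2-TZVP//B3LYP-D3(BJ)/def2-SVP in the gas phase. The fourth is a 19.5 kcal/mol reaction energy in electronic energy between the minima at the two ends of the path at ωB97M-V/def2-TZVP//B3LYP-D3(BJ)/def2-SVP in the gas phase.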